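What does the forecaster have on the board? It can see the two structures, the bonds that change, the level, the medium and the question asked, and it cannot see a single number from the calculation. So let us put up what it saw and read the drawing slowly, as it had to.

We write the step out in full: `C/[N:4]=[C:3](\c1ccncc1)[O:1][c:2]1ccccc1>>C[N:4]([C:3](c1ccncc1)=[O:1])[c:2]1ccccc1`.

As drawn, from left to right, this step is a Chapman rearrangement.

We start on the left. The methyl group is attached to N4, N4 is double-bonded to C3, and C3 carries the pyridine ring and O1. O1 links C3 to C2, the ipso carbon of the phenyl ring. On the right the phenyl ring is attached to N4, which keeps its methyl group, and C3 keeps the pyridine ring, with O1 now a carbonyl oxygen. Reading across the arrow, C2-N4 forms and C2-O1 breaks. O1-C3 rises to a double bond and C3-N4 drops to a single bond.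

Now we follow the forecaster's reasoning from those structures. The forecaster pictured the lone pair of N4 attacking C2 as C2 released O1. The forecaster reasoned that the phenyl ring would offer no group to stabilise the negative charge building on C2. The forecaster thought that the methyl group would leave N4 only modestly nucleophilic. It reasoned that the pyridine ring on C3 would lower the electron density at N4. The forecaster concluded that the barrier would get no assistance from the substituents. For the saddle point, the forecaster expected two partial bonds to C2. The forecaster expected C2-N4 to be the longer of the two, because the aryl-oxygen bond would have to stretch before C2 could accept the nitrogen. The forecaster judged that the transition state would be central, resembling neither end of the path.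

With that on the board, we turn to the calculation. Our convention goes up beside the drawing: barriers are counted from the minimum at the reactant end of the path; unless something else is named they are given in free energy (harmonic, 1 atm), in the gas phase, at ωB97M-V/def2-TZVP//B3LYP-D3(BJ)/def2-SVP.

How high is the climb? The calculation gives a 41.0 kcal/mol barrier in free energy (harmonic, 1 atm) above the minimum at the reactant end of the path at ωB97M-V/def2-TZVP//B3LYP-D3(BJ)/def2-SVP in the gas phase.

The blind forecast of 39.0 kcal/mol for the barrier in free energy (harmonic, 1 atm) above the minimum at the reactant end of the path at ωB97M-V/def2-TZVP//B3LYP-D3(BJ)/def2-SVP in the gas phase was 2.0 kcal/mol too low, which counts as a hit.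

Across the whole step we then have a reaction energy in free energy (harmonic, 1 atm) between the minima at the two ends of the path at ωB97M-V/def2-TZVP//B3LYP-D3(BJ)/def2-SVP in the gas phase that comes to -15.8 kcal/mol.

Next we go to the geometry, and we take the oxygen side of C2 to begin with. The drawn ether link starts from a C2-O1 distance of 1.39 Å at the reactant end of the path, and the optimised saddle point has a C2-O1 distance of 1.71 Å at the transition state.

The forecast of 1.92 Å for C2-O1 was 0.21 Å too long.

Now the nitrogen side of C2. The saddle point has a C2-N4 distance of 1.84 Å.

The forecast of 2.08 Å for C2-N4 was 0.24 Å too long.

The finished bond on the right of the arrow stands at a C2-N4 distance of 1.43 Å at the product end of the path.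

Lengths are one measure, and we want a second one for the same structure. By bond order is meant the Wiberg bond order in the IAO basis, by charge the IAO charge, at B3LYP-D3(BJ)/def2-SVP. Along the path the bonds change in one stage.

What do the atoms carry on the way? For the migrating carbon we write down C2 with a charge of 0.20 e at the reactant end of the path, beside C2 with a charge of 0.24 e at the transition state. For the departing oxygen the board gets O1 with a charge of -0.32 e at the reactant end of the path, beside O1 with a charge of -0.40 e at the transition state. For the arriving nitrogen we have N4 with a charge of -0.32 e at the reactant end of the path, beside N4 with a charge of -0.22 e at the transition state.

Then the bond orders at the saddle point. The two bonds to C2 carry a bond order of 0.50 for C2-N4 and a bond order of 0.56 for C2-O1. The two bonds to C3 carry a bond order of 1.26 for O1-C3 and a bond order of 1.54 for C3-N4.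

How far have the two bonds at C2 come? C2-N4 has covered 50% of the way to its product bond order, and C2-O1 has covered 42% of the way to its product bond order. The two forming and breaking bonds have made 46% of their change in bond order on average, and the calculation has a synchronicity of 0.92 at the transition state.

That brings us to where the saddle point lies on the path. The blind forecast that the transition state would be central holds: the saddle point is central.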